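`CC[C:9]1=[CH:7][CH2:1]N(C(C)=O)[CH2:6]1`

The forecaster pictured the saturated ring carbons C1 and C6 flanking the double bond between C7 and C9.

The step as drawn: `CC[C:9]1=[CH:7][CH2:1]N(C(C)=O)[CH2:6]1>>CC[c:9]1[cH:7][cH:1]n(C(C)=O)[cH:6]1.[H][H]`.

As drawn, from left to right, this step is a loss of dihydrogen from a five-membered ring (a 1,4-elimination across the ring).

Reading the drawing first. The ring has five atoms: the nitrogen, C1, C7, C9 and C6. The nitrogen carries the acetyl group and C9 carries the ethyl group. C1 holds H1, C6 holds H6, and both of these carbons are bonded to the nitrogen. Two bonds break, H1-C1 and C6-H6, and one forms, H1-H6. In the product ring C1-C7 rises to a double bond, C9-C6 rises to a double bond and C7-C9 drops to a single bond.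

The forecaster reasoned that all of this should happen in a single concerted event. The forecaster argued that two strong carbon-hydrogen bonds would have to stretch a long way before the new bond gave much back, mistaking that bond for a weak one, though the bond in dihydrogen is stronger than either of those that break. The two hydrogens should also have to approach each other across the ring at some cost. The forecaster expected the gain from forming the product ring to help the barrier, and the forecaster expected the acetyl group on nitrogen to weaken that help. From these costs and helps the forecaster inferred a figure for the barrier. The forecaster expected both carbon-hydrogen bonds to be stretched past their normal length at the saddle point. H1-H6 should still be longer there than in the free molecule. The forecaster reasoned that bond breaking and bond making should stand at a like stage. The forecaster concluded that the transition state should be central.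

Now the calculation. The saddle point has a single imaginary frequency of 1675i cm-1, and the path runs in one stage.

Start with the new bond, where the optimised structure has H1-H6 at 1.09 Å at the transition state. The forecast of 0.98 Å for H1-H6 turned out 0.11 Å too short. The finished molecule has H1-H6 at 0.76 Å at the product end of the path.

Next, the two bonds to carbon. The breaking bond on C6 starts as C6-H6 at 1.11 Å at the reactant end of the path, and then comes C6-H6 at 1.51 Å at the transition state. The forecast of 1.48 Å for C6-H6 turned out 0.03 Å too short, which counts as a hit. Its partner on C1 has H1-C1 at 1.11 Å at the reactant end of the path, then H1-C1 at 1.52 Å at the transition state. H1-C1 at the transition state, 1.52 Å, and C6-H6, 1.51 Å, are about the same.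

Turning to the imaginary mode, H1-H6 makes up 56% of the stretching of the three forming and breaking bonds in the imaginary mode, while H1-C1 makes up 22% of the stretching of the three forming and breaking bonds in the imaginary mode and C6-H6 makes up 22% of the stretching of the three forming and breaking bonds in the imaginary mode.

Lengths aside, the electrons. The charges are IAO charges and the bond orders are of Wiberg's kind, in the IAO basis, at B3LYP-D3(BJ)/def2-SVP. For the hydrogen on C1 there is H1 with a charge of 0.12 e at the reactant end of the path, then H1 with a charge of -0.01 e at the transition state. For the hydrogen on C6 there is H6 with a charge of 0.14 e at the reactant end of the path, then H6 with a charge of 0.00 e at the transition state. The carbon C1 itself shows C1 with a charge of -0.14 e at the reactant end of the path, then C1 with a charge of -0.09 e at the transition state. The carbon C6 itself shows C6 with a charge of -0.14 e at the reactant end of the path, then C6 with a charge of -0.09 e at the transition state.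

Bond orders for the three drawn changes: the saddle point has H1-H6 with a bond order of 0.41, H1-C1 with a bond order of 0.47 and C6-H6 with a bond order of 0.48. The bond order of H1-C1 at the transition state, 0.47, and that of C6-H6, 0.48, are about the same. In the ring itself the same structure has C1-C7 with a bond order of 1.24 at the transition state, C9-C6 with a bond order of 1.22 and C7-C9 with a bond order of 1.60.

How far has each bond come? H1-H6 stands at 41% of its change in bond order. H1-C1 stands at 49% of its change in bond order, and C6-H6 stands at 49% of its change in bond order. H1-C1 and C6-H6 are about equally far along at the transition state. The three forming and breaking bonds have made 46% of their change in bond order on average at the transition state. The blind forecast that the transition state would be central holds: the saddle point is central.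

Now the energies. The setting, unless another is named: electronic energy with zero-point energy, ωB97M-V/def2-TZVP//B3LYP-D3(BJ)/def2-SVP, the gas phase, with a barrier measured from the minimum at the reactant end of the path. The step as a whole comes with a reaction energy of 9.5 kcal/mol between the minima at the two ends of the path, in electronic energy with zero-point energy at ωB97M-V/def2-TZVP//B3LYP-D3(BJ)/def2-SVP in the gas phase.

Two checks on the surroundings come next. At B3LYP-D3(BJ)/def2-SVP, in electronic energy, the SMD (solvation model based on density) continuum model of toluene in place of the gas phase moves the barrier, counted from the reactant at its lowest located minimum, by 0.5 kcal/mol: the two values count as about the same. At B3LYP-D3(BJ)/def2-SVP, in electronic energy, the SMD (solvation model based on density) continuum model of acetonitrile in place of the gas phase moves the barrier, counted from the reactant at its lowest located minimum, by 0.6 kcal/mol: the two values count as about the same.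

Last, the height of the barrier across the functionals. Keeping the structures of the saddle point and of the minima on both sides as B3LYP-D3(BJ)/def2-SVP gave them, the barrier in electronic energy with zero-point energy above the minimum at the reactant end of the path in the gas phase is 53.3 kcal/mol at B3LYP-D3(BJ)/def2-SVP, 57.3 kcal/mol at M06-2X/def2-TZVP, 53.1 kcal/mol at PBE0-D3(BJ)/def2-TZVP, 58.2 kcal/mol at ωB97X-D/6-311+G(d,p) and 56.1 kcal/mol at ωB97M-V/def2-TZVP. The blind forecast of 47.0 kcal/mol for the barrier in electronic energy with zero-point energy above the minimum at the reactant end of the path at ωB97M-V/def2-TZVP//B3LYP-D3(BJ)/def2-SVP in the gas phase turned out 9.1 kcal/mol too low.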